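I start from the drawing: `C[Si](C)(C)[C:2]1=[CH:8][C:9](=O)[C:7]1(C)C>>C[Si](C)(C)[C:2](=[C:7](C)C)[CH:8]=[C:9]=O`. One bond has to break, and that is C9-C7. C9-C8 rises to a double bond. C2-C7 rises to a double bond. C8-C2 drops to a single bond. That makes four bonds to watch, and only one of them is lost outright.

I go over the atoms one at a time, so that I hold the structures clearly. C9 carries the oxygen on both sides of the arrow. C7 carries two methyl groups on both sides. C2 carries the trimethylsilyl group on both sides. C8 carries its one hydrogen on both sides. The reactant as drawn holds a four-membered ring. The product as drawn holds no ring. On the right, C9 stands between C8 and the oxygen, with a double bond to each. On the right, C7 is double-bonded to C2 and carries the two methyl groups.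

The step drawn here, read from left to right, is an electrocyclic ring opening of a cyclobutenone to a vinylketene.

That gives me four questions. How high is the pass between the two ends? Where on the path does the transition state lie? In how many stages does the path run? And how do the two ends compare in energy? I commit to no answer yet. I walk the path, from the reactant end to the product end.

First I fix the terms: energies are given in electronic energy at B3LYP-D3(BJ)/def2-SVP in the gas phase, unless something else is named, and a barrier is counted from the minimum at the reactant end of the path. For the bonds, the charges are IAO charges and the bond orders are of Wiberg's kind, in the IAO basis.

I turn to C9-C7, the bond that breaks. I take a point on the climb and look at the gap between those two carbons. At 28% of the stretch of the path in which the bonds change the electronic energy at B3LYP-D3(BJ)/def2-SVP in the gas phase is 22.9 kcal/mol above the minimum at the reactant end of the path, with C9-C7 at 1.87 Å (bond order 0.69). The next thing I ask about that bond is where on the stretch its change reaches the midpoint. C9-C7 is half changed at 47% of the stretch of the path in which the bonds change.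

Now I go to the top of the climb and pin down its place. The transition state lies at 53% of that stretch. Judged by how far the bond changes have come, the transition state is central. I look at the same gap there. At 53% of the stretch of the path in which the bonds change the electronic energy at B3LYP-D3(BJ)/def2-SVP in the gas phase is 29.5 kcal/mol above the minimum at the reactant end of the path, with C9-C7 at 2.11 Å (bond order 0.40).

Now the height of the pass. The calculation finds a barrier in electronic energy above the minimum at the reactant end of the path at B3LYP-D3(BJ)/def2-SVP in the gas phase that comes to 29.5 kcal/mol. Beside it stands a barrier in electronic energy above the minimum at the reactant end of the path at ωB97M-V/def2-TZVP//B3LYP-D3(BJ)/def2-SVP in the gas phase that comes to 33.2 kcal/mol.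

Next, the stages. The path runs in one stage.

I cross to the other side of the pass and keep my eye on the same two carbons. At 95% of the stretch of the path in which the bonds change the electronic energy at B3LYP-D3(BJ)/def2-SVP in the gas phase is 19.8 kcal/mol above the minimum at the reactant end of the path, with C9-C7 at 2.51 Å (bond order 0.11). The point at 95% of that stretch is not the path's end: its energy stands 18.9 kcal/mol above the minimum at the product end of the path. The calculation gives a reaction energy of 0.9 kcal/mol in electronic energy between the minima at the two ends of the path at B3LYP-D3(BJ)/def2-SVP in the gas phase.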